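`C[c:3]1[n:1][n:6][n:2](-c2cccc(-c3cc(F)cc(F)c3)c2)[n:9]1`

The methyl group sits on C3, the ring carbon, and N2 carries a phenyl ring that bears a difluorophenyl ring. N9 joins C3 to N2 on one side of the ring, while N1 and N6 join them on the other side. As drawn, the step reads `C[c:3]1[n:1][n:6][n:2](-c2cccc(-c3cc(F)cc(F)c3)c2)[n:9]1>>C[C:3]#[N+:9][N-:2]c1cccc(-c2cc(F)cc(F)c2)c1.[N:1]#[N:6]`.

As drawn, from left to right, this step is a loss of dinitrogen from a 2,5-disubstituted tetrazole to a nitrile imine.

The bonds C3-N1 and N2-N6 break, and N1 and N6 leave as dinitrogen. In the drawn product C3 is triply bonded to N9, which bears the positive charge, and N2 bears the negative charge.

The forecaster reasoned that breaking the ring would cost a great deal, and that the strong triple bond of dinitrogen would pay back only once both bonds were largely gone. It reasoned that the nitrile imine would be a high-energy dipole. The step should then cost energy overall, which should push the transition state toward the product side. The transition state should therefore lie late, with both breaking bonds considerably stretched.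

The forecaster argued that N2-N6 would be the weaker of the two bonds. It expected N2-N6 to lengthen ahead of C3-N1 because breaking it would put charge straight onto N2, where the aryl group should stabilise it. It expected no intermediate, and it pictured a single stage through one transition state.

Now the calculation. Unless something else is named, an energy here is an electronic energy at B3LYP-D3(BJ)/def2-SVP in the gas phase, and a barrier is counted from the minimum at the reactant end of the path. By bond order is meant the Wiberg bond order in the IAO basis, by charge the IAO charge. For C3-N1 and N2-N6, 24% into the stretch of the path in which the bonds change, the electronic energy at B3LYP-D3(BJ)/def2-SVP in the gas phase stands at 26.5 kcal/mol above the minimum at the reactant end of the path; C3-N1 is 1.40 Å long (bond order 1.14), N2-N6 is 1.80 Å long (0.74).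

In what sequence do C3-N1 and N2-N6 change? N2-N6 reaches half of its change at 32% of the stretch of the path in which the bonds change, while C3-N1 reaches half of its change at 54% of that stretch. The blind forecast that N2-N6 would change before C3-N1 along the path holds: along the path N2-N6 changes before C3-N1.

In how many stages do the bonds change? The forecast that the path would run in one stage holds: along the path the bonds change in one stage.

Where does the transition state lie? The transition state lies at 60% of the stretch of the path in which the bonds change. The blind forecast that the transition state would be late holds: judged by how far the bond changes have come, the transition state is late.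

How high does the path climb? The calculation gives a barrier of 38.8 kcal/mol in electronic energy above the minimum at the reactant end of the path at B3LYP-D3(BJ)/def2-SVP in the gas phase, and beside it stands a barrier of 46.2 kcal/mol in electronic energy above the minimum at the reactant end of the path at ωB97M-V/def2-TZVP//B3LYP-D3(BJ)/def2-SVP in the gas phase. The blind forecast of 40.0 kcal/mol for the barrier in electronic energy above the minimum at the reactant end of the path at B3LYP-D3(BJ)/def2-SVP in the gas phase was 1.2 kcal/mol too high, which counts as a hit.

The same two bonds, C3-N1 and N2-N6, come up once again: 74% into the stretch of the path in which the bonds change, the electronic energy at B3LYP-D3(BJ)/def2-SVP in the gas phase stands at 35.1 kcal/mol above the minimum at the reactant end of the path; C3-N1 is 2.04 Å long (bond order 0.25), N2-N6 is 2.29 Å long (0.18).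

At 74% of that stretch the path is not yet at its end: the energy there lies 17.1 kcal/mol above the minimum at the product end of the path. The whole step has a reaction energy in electronic energy between the minima at the two ends of the path at B3LYP-D3(BJ)/def2-SVP in the gas phase that comes to 18.0 kcal/mol.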